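`C=[N:2][CH:4]1OC[CH2:1][O:6]1`

Read the drawing from the reacting atoms: C4 carries one hydrogen, the imine nitrogen N2 and two ring oxygens, one of them O6, and O6 is also bonded to the ring methylene carbon C1: `C=[N:2][CH:4]1OC[CH2:1][O:6]1>>C=[N:2][CH2:1]CO[CH:4]=[O:6]`. The class of this step gathers steps that start from one molecule, drawn from two public data sets and recomputed alike, in each of which, as here, a carbon-nitrogen bond forms, a carbon-nitrogen bond breaks, a carbon-oxygen bond breaks and a carbon-oxygen single bond becomes a double bond. The class takes in which changing bonds share an atom and leaves out all else in a structure; in size the members go up to 10 non-hydrogen atoms. The reactant is a dioxolane, a five-membered ring of three carbons and two oxygens, with an imine on its carbon between the oxygens. N2 is double-bonded to a terminal methylene carbon, and C1 is also joined to a second ring methylene carbon, which is bonded to the other ring oxygen. The C1-N2 bond forms and the C1-O6 bond breaks. At the other carbon, the C4-N2 bond breaks and C4-O6 rises to a double bond. At the saddle point the reacting atoms form a ring of four atoms: C1, N2, C4 and O6. The product is an open-chain formate ester: the ring is gone, C1 now bears the imine nitrogen N2, and C4 bears one hydrogen, a double bond to O6 and the former ring oxygen. Barriers from the minimum at the reactant end of the path, in electronic energy, in the gas phase, on geometries optimised at B3LYP-D3(BJ)/def2-SVP. Between M06-2X/def2-TZVP and ωB97M-V/def2-TZVP this step's barrier moves by -3.9 kcal/mol: from 79.5 kcal/mol to 75.6 kcal/mol. The 128 steps of its class computed alike show -2.5 kcal/mol in the median for that change, eight of ten between -3.8 kcal/mol and -1.5 kcal/mol: this step lies under the lower end of that span. For a next step of this class computed alike, add the class's median to its barrier at M06-2X/def2-TZVP and allow 1.3 kcal/mol either way for the barrier at ωB97M-V/def2-TZVP: in the class itself that held for eight of ten or more of the steps. If nothing is added, this step's barrier at M06-2X/def2-TZVP is 3.9 kcal/mol off the one at ωB97M-V/def2-TZVP; the sum with the median, 77.0 kcal/mol, is 1.4 kcal/mol off, outside the allowance. This step belongs to the 128 steps counted.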